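In `C/[N:2]=[N+:6](\C)[N-:1]C.C1[CH:5]=[CH:4]1>>C[N:2]1[N:6](C)[N:1](C)[C@H:4]2C[C@@H:5]12`, a methyl group sits on each of the three nitrogens N1, N2 and N6. The terminal nitrogens N1 and N2 thus bear the same group. C4 and C5 are the two doubly bonded carbons; each bears one hydrogen, and a methylene group bonded to both completes a three-membered ring. Formally, N6 is positive and N1 negative, and N2 is doubly bonded to N6. As drawn, from left to right, this step is a 1,3-dipolar cycloaddition of an azimine to an alkene. Partner A is `C/[N:2]=[N+:6](\C)[N-:1]C`, which bears N1, N2 and N6, and partner B is `[CH:4]1=[CH:5]C1`, which bears C4 and C5.

Two bonds form, N2-C5 and N1-C4, and they close a five-membered ring of N1, N2, N6, C4 and C5, fused to the three-membered ring. N2-N6 drops to a single bond, and so does C5-C4. In the product, no atom carries a formal charge. What does the saddle point look like, and where between reactant and product does it lie? Which partner gives up electrons? What does it cost to bend each molecule into shape, how high is the barrier, and where does the step end?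

At the transition state the reacting atoms form a ring of five atoms, and the arrangement is endo: the methylene group points to the side of N6, the middle atom of the dipole. The optimised structure is a saddle point with a single imaginary frequency of 385i cm-1. The two forming bonds stand at N2-C5 at 2.13 Å and N1-C4 at 2.25 Å at the transition state, and the product has an N2-C5 distance of 1.44 Å at the product end of the path and an N1-C4 distance of 1.46 Å.

Lengths are one measure of progress, and electron sharing is another. Here, by bond order is meant the Wiberg bond order in the IAO basis, by charge the IAO charge, at B3LYP-D3(BJ)/def2-SVP. Has one new bond come further than the other? N2-C5 and N1-C4 are about equally far along at the transition state, with an N2-C5 bond order of 0.36 at the transition state and an N1-C4 bond order of 0.31. The bonds present from the start stand at an N2-N6 bond order of 1.29, an N6-N1 bond order of 1.33 and a C5-C4 bond order of 1.53. On average the two forming bonds stand at 33% of their change in bond order, and this is an early transition state. The path has a single stage.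

Which way does electron density move on the way to this structure? Partner A has given up 0.08 e of charge at the transition state, and partner B has taken up 0.08 e of charge at the transition state. And the frontier orbitals? The gap from the HOMO of partner B to the LUMO of partner A at B3LYP-D3(BJ)/def2-SVP, 6.4 eV, is larger than the gap from the HOMO of partner A to the LUMO of partner B at B3LYP-D3(BJ)/def2-SVP, 5.7 eV.

How high is the climb? For the energies that come next, the level is ωB97M-V/def2-TZVP//B3LYP-D3(BJ)/def2-SVP in the gas phase and the energies are given in free energy (harmonic, 1 atm), unless something else is named; a barrier is counted from the separated molecules. The calculation gives a 25.9 kcal/mol barrier in free energy (harmonic, 1 atm) above the separated molecules at ωB97M-V/def2-TZVP//B3LYP-D3(BJ)/def2-SVP in the gas phase. What does it cost, in electronic energy, to bend each partner into shape? The electronic distortion energy of partner A at B3LYP-D3(BJ)/def2-SVP in the gas phase, 13.4 kcal/mol, is larger than that of partner B, 8.0 kcal/mol. In this electronic account, the 13.4 kcal/mol of electronic energy to distort partner A, the 8.0 kcal/mol of electronic energy to distort partner B and the electronic interaction energy of -13.0 kcal/mol between them add up to the barrier of 8.4 kcal/mol in electronic energy above the separated molecules at B3LYP-D3(BJ)/def2-SVP in the gas phase. Where does the step end? The step closes with a -41.0 kcal/mol reaction energy in free energy (harmonic, 1 atm) between the separate, relaxed molecules of the two sides at ωB97M-V/def2-TZVP//B3LYP-D3(BJ)/def2-SVP in the gas phase.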